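`CC(C)/[C:4](=[N:1]\C)[N:8]=[N+:7]=[N-:2]`

A: Start with the groups on the reacting atoms. C4 carries an isopropyl group and is doubly bonded to N1, and N1 carries a methyl group. C4 also holds the azide chain through N8, then N7, then N2.

B: And the charges as drawn?

A: N7 has a formal positive charge and N2 a formal negative charge. N1 and N2 stand at the two ends of the chain N1, C4, N8, N7, N2. The full reaction as drawn is `CC(C)/[C:4](=[N:1]\C)[N:8]=[N+:7]=[N-:2]>>CC(C)[c:4]1[n:1](C)[n:2][n:7][n:8]1`.

B: What does the right-hand side show?

A: A five-membered ring with four nitrogens and one carbon. The ring atoms are C4, N1, N2, N7 and N8. The isopropyl group is still on C4 and the methyl group is still on N1, while N2, N7 and N8 carry no group and no formal charge.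

A: The step drawn here, read from left to right, is an azide-tetrazole ring closure.

B: Which bonds change?

A: N1-N2 forms and closes the ring. By bond order is meant the Wiberg bond order in the IAO basis. In those terms C4-N8 goes up in order, while N1-C4 and N7-N2 go down.

B: Then three things are open. Where along the stretch in which those bonds change does the transition state lie? How high is it? And how do the two ends of the path stand against each other?

A: We need energies for that. What follows is electronic energy at B3LYP-D3(BJ)/def2-SVP in the gas phase wherever nothing else is named, with each barrier counted from the minimum at the reactant end of the path.

B: Begin with the atoms of the new bond. Where do N1 and N2 stand near the start of the stretch?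

A: 1% into the stretch of the path in which the bonds change, the electronic energy at B3LYP-D3(BJ)/def2-SVP in the gas phase stands at 9.8 kcal/mol above the minimum at the reactant end of the path; N1-N2 is 2.52 Å long (bond order 0.11).

B: Now the transition state. Where is it?

A: The transition state lies at 33% of the stretch of the path in which the bonds change. Judged by how far the bond changes have come, the transition state is early. The path has a single stage.

B: How high does it stand?

A: The calculation gives a barrier of 13.3 kcal/mol in electronic energy above the minimum at the reactant end of the path at B3LYP-D3(BJ)/def2-SVP in the gas phase, and a barrier of 13.7 kcal/mol in electronic energy above the minimum at the reactant end of the path at ωB97M-V/def2-TZVP//B3LYP-D3(BJ)/def2-SVP in the gas phase.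

B: On the far side of the transition state, the thing to look at is still the gap between N1 and N2. What do we find there, and how do the ends compare?

A: 76% into the stretch of the path in which the bonds change, the electronic energy at B3LYP-D3(BJ)/def2-SVP in the gas phase stands at 2.3 kcal/mol above the minimum at the reactant end of the path; N1-N2 is 1.68 Å long (bond order 0.86). At 76% of that stretch the path is not yet at its end: the energy there lies 19.3 kcal/mol above the minimum at the product end of the path. The step has a reaction energy of -17.0 kcal/mol in electronic energy between the minima at the two ends of the path at B3LYP-D3(BJ)/def2-SVP in the gas phase.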